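When this dihydroarene gives two hydrogens to this alkene, how far, and which way, is the barrier corrected, and what margin do I keep for a further reaction of the same class?

Begin with the groups that the drawing places at the reacting atoms: `O=C(C(F)(F)F)[C:2]1=C[CH:6]=[CH:3][CH2:7][CH2:9]1.N#C/[CH:5]=[CH:1]/C#N>>O=C(C(F)(F)F)[c:2]1c[cH:6][cH:3][cH:7][cH:9]1.N#C[CH2:5][CH2:1]C#N`.

As drawn, from left to right, this step is a transfer of two hydrogens from a dihydroarene to an alkene, drawn as one step.

The molecule on the left, `O=C([C:2]1=C[CH:6]=[CH:3][CH2:7][CH2:9]1)C(F)(F)F`, is the dihydroarene. Its ring has six carbons and two double bonds, and it carries a trifluoroacetyl group. That group stands on C2, which is double-bonded to an unlabelled ring carbon. The unlabelled carbon is joined to C6, and C6 is double-bonded to C3. The remaining ring atoms, C7 and C9, are methylene carbons bonded to each other. C7 is also bonded to C3 and bears H7 beside a second hydrogen. C9 is also bonded to C2 and bears H9 beside a second hydrogen. The group on C2 therefore stands right next to one of the two carbons that lose a hydrogen.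

The molecule on the right, `N#C/[CH:5]=[CH:1]/C#N`, is the alkene. C5 and C1 are joined by a double bond, and each bears one cyano group and one hydrogen, the two cyano groups drawn trans.

Two bonds break, H7-C7 and C9-H9, and two bonds form, H7-C5 and H9-C1. C5-C1 drops to a single bond. In the ring, C7-C9, C7-C3 and C9-C2 gain double-bond character, and C6-C3, drawn double in the reactant, becomes a bond of the new benzene ring.

New on the one side is that benzene ring, in `O=C([c:2]1c[cH:6][cH:3][cH:7][cH:9]1)C(F)(F)F`, with one hydrogen left on each of C7 and C9. New on the other is `N#C[CH2:5][CH2:1]C#N`, whose C5 now bears the former H7 and whose C1 now bears the former H9.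

B3LYP-D3(BJ)/def2-SVP, gas phase, for energies, geometries and harmonic frequencies alike; in this class two molecules meet at the saddle point, and both barriers count from the separated molecules.

Zero-point energy is what a molecule's vibrations keep at absolute zero; a barrier takes in its change from starting point to saddle point.

The barrier goes from 21.2 kcal/mol in electronic energy to 18.0 kcal/mol with zero-point energy: by -3.2 kcal/mol.

Four in five of 33 counted reactions of the class show a correction from -3.5 kcal/mol to -2.4 kcal/mol, median -3.2 kcal/mol.

A margin of 0.8 kcal/mol around the electronic barrier less 3.2 kcal/mol took in at least four in five of these reactions: keep it for a further reaction.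

21.2 kcal/mol less 3.2 kcal/mol leaves 18.0 kcal/mol; computed: 18.0 kcal/mol; the gap, 0.0 kcal/mol, lies inside the margin. On the same geometries the more reliable ωB97M-V/def2-TZVP gives this step an electronic barrier of 31.6 kcal/mol.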